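`C[BH-:7](C)[N+:6](c1ccco1)=[CH2:5]>>C[B:7](C)[N:6](c1ccco1)[CH3:5]`

`CC(=O)OC[N+:6]([BH-:7](C)C)=[CH2:5]>>CC(=O)OC[N:6]([B:7](C)C)[CH3:5]`

The two reactions drawn here belong to one class: read from left to right, each is a hydride shift from boron to carbon in the Lewis adduct of a borane and an imine.

Same in both, so start there: the reactant has B7, formally negative, carrying two methyl groups and H7 and bonded to N6. N6 is formally positive and double-bonded to C5, a terminal methylene. The change as drawn is identical in the two reactions: the B7-H7 bond breaks, the H7-C5 bond forms, and C5-N6 drops to a single bond. The link between B7 and N6 is drawn single on both sides.

The one thing changed is the third group on N6. In the 2-furyl member it is a five-membered furan ring with one oxygen, joined to N6 through the ring carbon next to that oxygen. In the acetoxymethyl member it is a methylene joined to the oxygen of an acetate ester. Either way the group stands directly on N6, the atom between B7 and C5, and N6 loses its double bond to C5.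

The products carry no formal charges: B7 keeps its two methyl groups, and N6 has three single bonds, to B7, to the new methyl group made of C5 and the former H7, and to the varied group.

One set of geometries, from B3LYP-D3(BJ)/def2-SVP, serves both kinds of energy, and the harmonic frequencies come from there too; the level and the medium stay the same throughout: B3LYP-D3(BJ)/def2-SVP, in the gas phase; the zero of both barriers is the reactant at its lowest located minimum; gaps of 1.0 kcal/mol or less are left uncalled; 298.15 K and 1 atm, ideal gas, are the conditions of the free energies.

For the 2-furyl member the barrier in electronic energy is 23.5 kcal/mol, for the acetoxymethyl member it is 25.4 kcal/mol: the two lie 1.9 kcal/mol apart, and the 2-furyl member has the lower barrier.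

In free energy the barrier is 22.0 kcal/mol for the 2-furyl member and 25.6 kcal/mol for the acetoxymethyl member, a gap of 3.6 kcal/mol with the 2-furyl member as the lower.

Between electronic energy and free energy the two barriers move by -1.5 kcal/mol (the 2-furyl member) and +0.2 kcal/mol (the acetoxymethyl member); the gap, the acetoxymethyl member's barrier less the 2-furyl member's, goes from +1.9 kcal/mol to +3.6 kcal/mol: a move of 1.7 kcal/mol.

Among 115 counted pairs that 80 reactions of the class form, by size, the median move is 0.7 kcal/mol for a barrier and 0.6 kcal/mol for a gap, and eight gaps of ten move by 1.3 kcal/mol or less; among the 75 pairs with a called gap in electronic energy the order is the same in free energy for 66, the other way round for none and too close to call for 9; this pair is among those counted.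

If a further pair of this class is in question, what the gap is in electronic energy serves as the estimate in free energy, and eight of ten stay within 1.3 kcal/mol of that; a barrier by itself moves by 0.7 kcal/mol in the median, more than a gap (0.6 kcal/mol) but less than twice as far; the 1.3 kcal/mol comes from the spread of the gaps' moves and says nothing of the error of the harmonic treatment.

Here the gap moves by 1.7 kcal/mol, which is beyond the allowance of 1.3 kcal/mol; the 2-furyl member has the lower barrier in electronic energy and in free energy alike: the order holds.

How often such an estimate holds was counted on some computed cases of the class; for further cases it may hold less often.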